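Groups at the reacting atoms, straight off the drawing: `C/[N:1]=[N+:7](\C)[N-:2]C(=O)C(F)F.CC(=O)[C:8]#[CH:6]>>CC(=O)[C:8]1=[CH:6][N:2](C(=O)C(F)F)[N:7](C)[N:1]1C`.

As drawn, from left to right, this step is a 1,3-dipolar cycloaddition of an azimine to an alkyne.

The azimine is `C/[N:1]=[N+:7](\C)[N-:2]C(=O)C(F)F`, a chain of three nitrogens. N1 at one end carries a methyl group and is double-bonded to the central N7, which carries a second methyl group and the formal positive charge. N2 at the other end carries the formal negative charge and a difluoroacetyl group, attached through its carbonyl carbon, with both fluorines on the neighbouring carbon. N7 and N2 are joined by a single bond as drawn.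

The alkyne is `[CH:6]#[C:8]C(C)=O`. C8 carries an acetyl group, C6 is the terminal carbon with one hydrogen, and C8-C6 is the triple bond.

The product is `CC(=O)[C:8]1=[CH:6][N:2](C(=O)C(F)F)[N:7](C)[N:1]1C`, a single molecule with no formal charges as drawn. It holds a five-membered ring of three nitrogens and two carbons: the nitrogens stand in an unbroken row, N1, N7, N2, and the two ring carbons are the former alkyne carbons. Two bonds form and no bond breaks. N1-C8 joins the methyl-bearing nitrogen to the acetyl-bearing carbon, and N2-C6 joins the difluoroacetyl-bearing nitrogen to the hydrogen-bearing carbon. N1-N7 drops to a single bond. C8-C6 is a double bond on the product side.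

By reaction energy is meant the difference between the separate, relaxed molecules of the two sides; only the level of the energy changes: the geometries are those of B3LYP-D3(BJ)/def2-SVP; the comparison is of electronic energies in the gas phase.

At M06-2X/def2-TZVP this step's reaction energy is -64.9 kcal/mol; at ωB97M-V/def2-TZVP it is -67.1 kcal/mol; that is a shift of -2.2 kcal/mol.

Among the 413 steps counted for this class, the median shift is -2.8 kcal/mol and eight of ten fall between -3.7 kcal/mol and -1.8 kcal/mol; this step is among those counted and lies inside that span.

On a further step of the class, take 2.8 kcal/mol off its reaction energy at M06-2X/def2-TZVP to estimate the one at ωB97M-V/def2-TZVP, give or take 1.0 kcal/mol, as far as that span reaches from the median; the margin tells how well the one level can stand in for the other in this class, not how accurate either is.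

On this step: -64.9 kcal/mol less 2.8 kcal/mol gives -67.7 kcal/mol; the calculation at ωB97M-V/def2-TZVP has -67.1 kcal/mol, 0.6 kcal/mol away, inside the margin.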